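`C[c:3]1[n:6][n:8](-c2cccnc2)[c:9](=O)[o:1]1>>C[C:3]#[N+:6][N-:8]c1cccnc1.O=[C:9]=[O:1]`

`C[Si](C)(C)C[n:8]1[n:6][c:3](C)[o:1][c:9]1=O>>C[Si](C)(C)C[N-:8][N+:6]#[C:3]C.O=[C:9]=[O:1]`

Taken from left to right as drawn, the one reaction is a loss of carbon dioxide from a 1,3,4-oxadiazol-2(3H)-one to a nitrile imine and so is the other.

The single change between the two structures is the group on N8: a 3-pyridyl ring, bonded through a ring carbon, in the 3-pyridyl member, and a (trimethylsilyl)methyl group, bonded through its methylene carbon, in the (trimethylsilyl)methyl member. The left-hand side of either member is one molecule, a five-membered ring carrying a methyl group and an exocyclic carbonyl oxygen. In ring order the atoms are O1, C3, N6, N8 and C9; the methyl group is on C3 and the exocyclic oxygen on C9. The right-hand side is two molecules: carbon dioxide, made of C9, O1 and the exocyclic oxygen, and an open chain of C3, N6 and N8 with the methyl group on C3. Two ring bonds are gone, C3-O1 and N8-C9, the same in both members. No new pair of atoms is bonded on the right-hand side. C9-O1 rises to a double bond, and C3-N6 is drawn as a triple bond. N6 carries a formal positive charge and N8 a formal negative one. On the left-hand side the changed group sits directly on N8, one end of the broken N8-C9 bond; on the right-hand side it sits on the same atom, now the negatively charged end of the chain.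

Either member's reaction energy is a difference between the separate, relaxed molecules of the two sides: right-hand side less left-hand side; gas phase and electronic energy are common to the four reaction energies; the four numbers rest on the structures optimised at B3LYP-D3(BJ)/def2-SVP; two reaction energies within 1.0 kcal/mol of each other are too close to call; otherwise the more negative one is named as the lower. The reaction energies at B3LYP-D3(BJ)/def2-SVP are 44.0 kcal/mol (the 3-pyridyl member) and 50.4 kcal/mol (the (trimethylsilyl)methyl member): the 3-pyridyl member is lower in reaction energy by 6.4 kcal/mol. At ωB97M-V/def2-TZVP the 3-pyridyl member shows a reaction energy of 48.4 kcal/mol, the (trimethylsilyl)methyl member one of 54.5 kcal/mol, so that the 3-pyridyl member lies 6.1 kcal/mol lower. The difference, the (trimethylsilyl)methyl member's reaction energy less the 3-pyridyl member's, is what a formal exchange would cost or give: the (trimethylsilyl)methyl member's reaction forwards together with the 3-pyridyl member's backwards. The shifts from B3LYP-D3(BJ)/def2-SVP to ωB97M-V/def2-TZVP are +4.4 kcal/mol (the 3-pyridyl member) and +4.1 kcal/mol (the (trimethylsilyl)methyl member); the difference reads +6.4 kcal/mol at B3LYP-D3(BJ)/def2-SVP and +6.1 kcal/mol at ωB97M-V/def2-TZVP and so changes by 0.3 kcal/mol. From 41 reactions of this class 86 pairs were formed and counted: one reaction energy shifts by 4.2 kcal/mol and a pair's difference by 0.2 kcal/mol (median sizes); in eight pairs out of ten the difference changes by 0.6 kcal/mol at most; 49 pairs can be ranked at B3LYP-D3(BJ)/def2-SVP, and at ωB97M-V/def2-TZVP the ranking is unchanged in 49, reversed in none and lost, as too close, in none; this pair was itself counted. Given a further pair from this class, take the difference as it stands at B3LYP-D3(BJ)/def2-SVP and use that value at ωB97M-V/def2-TZVP: eight pairs out of ten stay within 0.6 kcal/mol; of the 49 ranked pairs the ranking survives in 49; the 0.2 kcal/mol of a difference compares with 4.2 kcal/mol for a reaction energy on its own: at least double; agreement between the two settings is counted; the accuracy of either level is a separate matter. Held against that rule, this pair's difference changes by 0.3 kcal/mol, within the rule's 0.6 kcal/mol; at B3LYP-D3(BJ)/def2-SVP as at ωB97M-V/def2-TZVP, the lower reaction energy belongs to the 3-pyridyl member.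

How often such an estimate holds was counted on some computed cases of the class; for further cases it may hold less often.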